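`C[S@@:7](=[O:1])[CH2:2][CH2:8]C(=O)C(F)(F)F`

Start with what you can read off the drawing. S7 carries a methyl group, the oxygen O1, drawn doubly bonded to it, and the methylene carbon C2. C2 is joined to C8, and C8 is joined to the carbonyl carbon of a ketone whose other substituent is a trifluoromethyl group. Here is the reaction as drawn: `C[S@@:7](=[O:1])[CH2:2][CH2:8]C(=O)C(F)(F)F>>C[S:7][OH:1].O=C(C(F)(F)F)[CH:8]=[CH2:2]`. The step drawn here, read from left to right, is a sulfoxide syn elimination.

What is on the left? One molecule, `C[S@@:7](=[O:1])[CH2:2][CH2:8]C(=O)C(F)(F)F`: a sulfoxide and a ketone in a single chain, with C2 and C8 as the two methylene carbons between S7 and the carbonyl carbon. The mark at S7 in the drawing gives that sulfur a defined configuration. C8 carries two hydrogens, and H8 is the one that moves. C2 carries two hydrogens as well, and neither of them moves. Where do the atoms that must meet start out? O1 and H8 stand on different atoms, S7 and C8, with C2 between those two.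

Which bonds change? H8-C8 breaks and H8-O1 forms, and H8 passes from carbon to oxygen. C2-S7 breaks, and that cuts the sulfur away from the chain. C8-C2 rises to a double bond, and S7-O1 drops to a single bond. What about the carbonyl and the fluorines? The drawing gives them the same bonds on both sides. Two molecules stand on the right: `C[S:7][OH:1]`, in which O1 now bears the former H8 and S7 is left with the methyl group and O1, and `[CH2:2]=[CH:8]C(=O)C(F)(F)F`, whose new double bond runs from the methylene end C2 to C8, the carbon that bears the ketone carbonyl.

Geometries from B3LYP-D3(BJ)/def2-SVP; on them electronic energies in the gas phase, barriers from the reactant at its lowest located minimum. Between B3LYP/def2-SVP and B3LYP-D3(BJ)/def2-SVP this step's barrier moves by +0.9 kcal/mol: from 12.4 kcal/mol to 13.3 kcal/mol. In its class, 60 steps computed alike, the same change comes to +0.7 kcal/mol in the median and to between -0.4 kcal/mol and +1.4 kcal/mol in eight of ten: this step lies inside that span. For a next step of this class computed alike: add the class's median to the barrier at B3LYP/def2-SVP and allow for 1.1 kcal/mol: in eight of ten or more of these steps the sum lay that near the barrier at B3LYP-D3(BJ)/def2-SVP. For this step too the sum came within the allowance: 13.1 kcal/mol, 0.2 kcal/mol from its barrier at B3LYP-D3(BJ)/def2-SVP; without the median added the miss is 0.9 kcal/mol; this step is one of the 60 steps counted.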